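Take the ketene `O=[C:9]=[C:7](Cl)Cl`. Its carbon C7 carries two chlorine atoms and its carbon C9 carries the oxygen. Take the alkyne `[CH:4]#[C:3]C(C)(C)Br`. Its end carbon C4 bears a hydrogen, and its inner carbon C3 is joined to a carbon that holds two methyl groups and one bromine atom. The reaction as drawn is `O=[C:9]=[C:7](Cl)Cl.CC(C)(Br)[C:3]#[CH:4]>>CC(C)(Br)[C:3]1=[CH:4][C:9](=O)[C:7]1(Cl)Cl`.

The step drawn here, read from left to right, is a [2+2] cycloaddition of a ketene with an alkyne to a cyclobutenone.

What changes between the two sides? C7-C3 forms and C9-C4 forms, while C7-C9 drops to a single bond. C4-C3 is drawn triple in the alkyne and double in the product. C7 keeps both chlorine atoms, C9 keeps its oxygen, and the carbon with the bromine stays on C3. The product `CC(C)(Br)C1=CC(=O)C1(Cl)Cl` holds a four-membered ring.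

How high is the barrier on the way to that ring? A height needs a convention. The setting, unless another is named: electronic energy, ωB97M-V/def2-TZVP//B3LYP-D3(BJ)/def2-SVP, the gas phase, with a barrier measured from the separated molecules. On that footing, the step has a barrier of 14.1 kcal/mol in electronic energy above the separated molecules at ωB97M-V/def2-TZVP//B3LYP-D3(BJ)/def2-SVP in the gas phase.

Does the height stay put when the kind of energy changes at the same saddle point? Zero-point energy is the energy of vibration that a molecule retains even at absolute zero. With that term the step has a barrier of 14.2 kcal/mol in electronic energy with zero-point energy above the separated molecules at ωB97M-V/def2-TZVP//B3LYP-D3(BJ)/def2-SVP in the gas phase. At B3LYP-D3(BJ)/def2-SVP in the gas phase, electronic energy with zero-point energy in place of electronic energy moves the barrier, counted from the separated molecules, by 0.1 kcal/mol: the two values count as about the same. Enthalpy is the next kind, and here the step has a barrier of 14.0 kcal/mol in enthalpy above the separated molecules at ωB97M-V/def2-TZVP//B3LYP-D3(BJ)/def2-SVP in the gas phase.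

What happens at the free energy? The calculation gives a barrier of 25.7 kcal/mol in free energy (harmonic, 1 atm) above the separated molecules at ωB97M-V/def2-TZVP//B3LYP-D3(BJ)/def2-SVP in the gas phase. At B3LYP-D3(BJ)/def2-SVP in the gas phase, free energy (harmonic, 1 atm) in place of electronic energy raises the barrier, counted from the separated molecules, by 11.6 kcal/mol.

And how do the low modes and the standard state enter? With the low modes treated after Grimme, the step has a barrier of 27.2 kcal/mol in free energy (low modes after Grimme, 1 atm) above the separated molecules at ωB97M-V/def2-TZVP//B3LYP-D3(BJ)/def2-SVP in the gas phase. A change of standard state in the harmonic treatment brings a barrier of 23.8 kcal/mol in free energy (harmonic, 1 M) above the separated molecules at ωB97M-V/def2-TZVP//B3LYP-D3(BJ)/def2-SVP in the gas phase. The same change of standard state with the Grimme treatment brings a barrier of 25.3 kcal/mol in free energy (low modes after Grimme, 1 M) above the separated molecules at ωB97M-V/def2-TZVP//B3LYP-D3(BJ)/def2-SVP in the gas phase.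

One question on the barrier remains open: what do other levels of theory give when the structures stay untouched? With the saddle point and the minima on both sides kept as optimised at B3LYP-D3(BJ)/def2-SVP, the barrier in electronic energy above the separated molecules in the gas phase comes to 7.9 kcal/mol at B3LYP-D3(BJ)/def2-SVP, 5.7 kcal/mol at PBE0-D3(BJ)/def2-SVP, 14.6 kcal/mol at ωB97X-D/def2-TZVP and 14.1 kcal/mol at ωB97M-V/def2-TZVP. Set against the level of the geometry, the comparison runs as follows for the two functionals in turn. In the one case, in electronic energy in the gas phase, the change from B3LYP-D3(BJ)/def2-SVP to PBE0-D3(BJ)/def2-SVP//B3LYP-D3(BJ)/def2-SVP lowers the barrier, counted from the separated molecules, by 2.2 kcal/mol. In the other case, in electronic energy in the gas phase, the change from B3LYP-D3(BJ)/def2-SVP to ωB97X-D/def2-TZVP//B3LYP-D3(BJ)/def2-SVP raises the barrier, counted from the separated molecules, by 6.7 kcal/mol.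

Where does the step lead, once the ring has closed? The path ends with a -53.2 kcal/mol reaction energy in electronic energy between the minima at the two ends of the path at ωB97M-V/def2-TZVP//B3LYP-D3(BJ)/def2-SVP in the gas phase. Its companion figure is a -53.5 kcal/mol reaction energy in electronic energy between the minima at the two ends of the path at B3LYP-D3(BJ)/def2-SVP in the gas phase.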